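Let us put the reactant on the board, `[H]/[N:4]=[C:6](\N)C(=C)[CH:5]([OH:8])[CH3:7]`, and simply read it. C6 is the carbon of the amidine unit: it carries an amino group, it is drawn with a double bond to N4, and N4 bears one hydrogen. C6 is joined to a carbon that carries a methylene group, and that same carbon is joined to C5. C5 carries the hydroxyl oxygen O8 and the methyl carbon C7, and H7 is one of the hydrogens on C7. The product is `C=C([C:6](N)([NH2:4])[OH:8])[CH:5]=[CH2:7]`. Comparing the two drawings, C5-O8 breaks and C6-O8 forms, which moves the hydroxyl group from one carbon to the other. C7-H7 breaks and N4-H7 forms, which moves a hydrogen from the methyl group to the nitrogen. C5-C7 rises to a double bond and C6-N4 drops to a single bond. The reacting atoms close a ring of six at the transition state.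

What would one say from the drawings alone? The forecaster reasoned that positive character growing at C5 would be spread over the neighbouring vinyl unit. It reasoned that this should let the movement of the oxygen run ahead of the hydrogen shift from a plain methyl group. One would then expect C5-O8 to change before N4-H7, and the path should fall into two stages through one transition state. The forecaster thought that the carbon-oxygen bond would have to be largely broken before the nitrogen could take the hydrogen, so it expected a late transition state. For the height, the forecaster argued that cleaving the bond of a neutral alcohol without a catalyst would be costly, and that pulling a hydrogen from an unactivated methyl group would be costly as well.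

Now we walk the path itself, and we need two conventions. For the energies, what follows is electronic energy at B3LYP-D3(BJ)/def2-SVP in the gas phase wherever nothing else is named, with each barrier counted from the minimum at the reactant end of the path. For the bonds, bond orders are Wiberg bond orders in the IAO basis.

Where is the top, and where do the four bonds stand there? We look at H7 between C7 and N4, and at O8 between C5 and C6: at 34% of the stretch of the path in which the bonds change the electronic energy at B3LYP-D3(BJ)/def2-SVP in the gas phase is 72.1 kcal/mol above the minimum at the reactant end of the path, with N4-H7 at 1.07 Å (bond order 0.73), C6-O8 at 2.33 Å (0.12), C7-H7 at 1.89 Å (0.15), C5-O8 at 1.83 Å (0.51). On the location of that summit, the blind forecast that the transition state would be late does not hold: judged by how far the bond changes have come, the transition state is central.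

Next the sequence of the hydrogen and the oxygen. The forecast that C5-O8 would change before N4-H7 along the path does not hold: along the path N4-H7 changes before C5-O8. The two bonds to H7 can be asked about as a pair, and the calculation finds that along the path C7-H7 and N4-H7 change together. For the two bonds to O8, along the path C5-O8 changes before C6-O8. Does that make separate phases of the journey? The blind forecast that the path would run in two stages does not hold: the path has a single stage.

What remains is the product end, where the thing to watch is O8 settling on C6: at 98% of the stretch of the path in which the bonds change the electronic energy at B3LYP-D3(BJ)/def2-SVP in the gas phase is 35.1 kcal/mol above the minimum at the reactant end of the path, with N4-H7 at 1.01 Å (bond order 0.90), C6-O8 at 1.64 Å (0.73), C7-H7 at 2.33 Å (0.01), C5-O8 at 2.45 Å (0.03).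

Finally the height of the climb. The path's own summit corresponds to a 72.1 kcal/mol barrier in electronic energy above the minimum at the reactant end of the path at B3LYP-D3(BJ)/def2-SVP in the gas phase. A single-point check on the same geometries yields a 72.6 kcal/mol barrier in electronic energy above the minimum at the reactant end of the path at ωB97M-V/def2-TZVP//B3LYP-D3(BJ)/def2-SVP in the gas phase. Against the first of these figures, the blind forecast of 49.0 kcal/mol for the barrier in electronic energy above the minimum at the reactant end of the path at B3LYP-D3(BJ)/def2-SVP in the gas phase came out 23.1 kcal/mol too low.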